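Look at the bonds in `C/[N:5]=[C:9](\C1CC1)[CH-:3][N+:6]#[C:4]c1ccccc1Cl>>C[n:5]1[c:9](C2CC2)[cH:3][n:6][c:4]1-c1ccccc1Cl`: C4-N5 has to be made, and nothing has to be broken outright. As drawn, from left to right, this step is a ring closure of a C-imidoyl nitrile ylide to an imidazole. N5 carries the methyl group, C9 the cyclopropyl group and C4 the chlorophenyl ring; C3 bears the formal negative charge and N6 the formal positive one. Closing C4-N5 gives a five-membered ring of N5, C9, C3, N6 and C4, with both formal charges gone. To draw that ring, the bonds around it have to be rewritten as well. C9-N5 drops to a single bond. C3-C9 rises to a double bond. C4-N6, a triple bond in the reactant, ends as a bond of the ring. For a chemist planning this, the open questions are plain. How high is the barrier on the way to that ring? How much does that number depend on the level used? And how much energy comes out by the time the imidazole stands?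

The saddle point and the minima on both sides were optimised at B3LYP-D3(BJ)/def2-SVP, and every other level is a single point on those structures. Unless something else is named, an energy here is an electronic energy at B3LYP-D3(BJ)/def2-SVP in the gas phase and a barrier is counted from the reactant at its lowest located minimum. The level of the geometry puts the step at a barrier of 1.8 kcal/mol at B3LYP-D3(BJ)/def2-SVP in the gas phase, in electronic energy, above the reactant at its lowest located minimum. One single point comes to a barrier of 2.8 kcal/mol at B3LYP/6-31G(d)//B3LYP-D3(BJ)/def2-SVP in the gas phase, in electronic energy, above the reactant at its lowest located minimum. The other single point comes to a barrier of 2.0 kcal/mol at M06-2X/6-311+G(d,p)//B3LYP-D3(BJ)/def2-SVP in the gas phase, in electronic energy, above the reactant at its lowest located minimum.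

Now the energy of the whole step, from `C/N=C(/[CH-][N+]#Cc1ccccc1Cl)C1CC1` to `Cn1c(C2CC2)cnc1-c1ccccc1Cl`. The level of the geometry gives a reaction energy of -61.2 kcal/mol at B3LYP-D3(BJ)/def2-SVP in the gas phase, in electronic energy, between the reactant and the product, each at its lowest located minimum. The first single point brings a reaction energy of -58.1 kcal/mol at B3LYP/6-31G(d)//B3LYP-D3(BJ)/def2-SVP in the gas phase, in electronic energy, between the reactant and the product, each at its lowest located minimum. The second single point yields a reaction energy of -68.0 kcal/mol at M06-2X/6-311+G(d,p)//B3LYP-D3(BJ)/def2-SVP in the gas phase, in electronic energy, between the reactant and the product, each at its lowest located minimum.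

That leaves the barrier itself, with two of its levels set side by side. Set against B3LYP-D3(BJ)/def2-SVP, M06-2X/6-311+G(d,p)//B3LYP-D3(BJ)/def2-SVP moves the barrier, counted from the reactant at its lowest located minimum, by 0.2 kcal/mol: the two values count as about the same; both barriers are in electronic energy in the gas phase.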